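State how high the barrier of `CO[C:1]1=[CH:7][C@H:9]2[O:8][C:6](=O)[C@@H:2]1[C:5](Br)=[C:4]2C>>CO[c:1]1[cH:7][cH:9][c:4](C)[c:5](Br)[cH:2]1.O=[C:6]=[O:8]` is and from what it is counted.

The methoxy group sits on C1 and the bromine on C5, and both of these carbons are bonded to C2, which carries C6. C6 holds a carbonyl oxygen and is bonded to O8. O8 is bonded to C9, the neighbour of C4, which bears the methyl group. C2-C6 and C9-O8 are the two bonds that break, which leaves C6, O8 and the carbonyl oxygen as `O=C=O` and the remaining carbons as the benzene ring of `COc1ccc(C)c(Br)c1`.

The step drawn here, read from left to right, is a retro-Diels-Alder loss of carbon dioxide from the bicyclic adduct of a 2-pyrone and an alkyne.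

The forecaster expected a step that runs downhill, since it pictured a bridged framework with two isolated alkenes giving an aromatic ring and carbon dioxide. For the barrier it reasoned that two sigma bonds would have to stretch before the ring brought any benefit. It judged that the developing ring would ease that cost.

What does the calculation give? The level is ωB97M-V/def2-TZVP//B3LYP-D3(BJ)/def2-SVP in the gas phase and the energies are given in electronic energy, unless something else is named; a barrier is counted from the reactant at its lowest located minimum. On that footing the saddle point stands at a barrier of 18.5 kcal/mol in electronic energy above the reactant at its lowest located minimum at ωB97M-V/def2-TZVP//B3LYP-D3(BJ)/def2-SVP in the gas phase. The blind forecast of 27.0 kcal/mol for the barrier in electronic energy above the reactant at its lowest located minimum at ωB97M-V/def2-TZVP//B3LYP-D3(BJ)/def2-SVP in the gas phase came out 8.5 kcal/mol too high.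

Which kind of energy is quoted is the next question. Zero-point energy is the vibrational energy that a molecule keeps even in its lowest vibrational state. With that term included, the step has a barrier of 16.7 kcal/mol in electronic energy with zero-point energy above the reactant at its lowest located minimum at ωB97M-V/def2-TZVP//B3LYP-D3(BJ)/def2-SVP in the gas phase. Enthalpy comes next, with a barrier of 16.8 kcal/mol in enthalpy above the reactant at its lowest located minimum at ωB97M-V/def2-TZVP//B3LYP-D3(BJ)/def2-SVP in the gas phase. Harmonic free energy brings a barrier of 16.4 kcal/mol in free energy (harmonic, 1 atm) above the reactant at its lowest located minimum at ωB97M-V/def2-TZVP//B3LYP-D3(BJ)/def2-SVP in the gas phase. As a shift, going from electronic energy to free energy (harmonic, 1 atm) at B3LYP-D3(BJ)/def2-SVP in the gas phase lowers the barrier, counted from the reactant at its lowest located minimum, by 2.1 kcal/mol. The treatment of the low modes after Grimme yields a barrier of 16.5 kcal/mol in free energy (low modes after Grimme, 1 atm) above the reactant at its lowest located minimum at ωB97M-V/def2-TZVP//B3LYP-D3(BJ)/def2-SVP in the gas phase. The second standard state brings a barrier of 16.4 kcal/mol in free energy (harmonic, 1 M) above the reactant at its lowest located minimum at ωB97M-V/def2-TZVP//B3LYP-D3(BJ)/def2-SVP in the gas phase and a barrier of 16.5 kcal/mol in free energy (low modes after Grimme, 1 M) above the reactant at its lowest located minimum at ωB97M-V/def2-TZVP//B3LYP-D3(BJ)/def2-SVP in the gas phase.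

Where does the count start? The minimum at the reactant end of the path is a starting point of its own, and from it the climb comes to a barrier of 18.5 kcal/mol in electronic energy above the minimum at the reactant end of the path at ωB97M-V/def2-TZVP//B3LYP-D3(BJ)/def2-SVP in the gas phase.

Where does the step lead? The path has a reaction energy of -43.9 kcal/mol in electronic energy between the minima at the two ends of the path at ωB97M-V/def2-TZVP//B3LYP-D3(BJ)/def2-SVP in the gas phase. It also has a reaction energy of -48.8 kcal/mol in electronic energy between the minima at the two ends of the path at B3LYP-D3(BJ)/def2-SVP in the gas phase. The step has a reaction energy of -40.4 kcal/mol in electronic energy between the separate, relaxed molecules of the two sides at ωB97M-V/def2-TZVP//B3LYP-D3(BJ)/def2-SVP in the gas phase. On the energy of the whole reaction, the blind forecast of -60.0 kcal/mol for the reaction energy in electronic energy between the separate, relaxed molecules of the two sides at ωB97M-V/def2-TZVP//B3LYP-D3(BJ)/def2-SVP in the gas phase came out 19.6 kcal/mol too low.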